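`O[C:3]#[C:7][CH2:2][O:5]O>>O[C:3](=[C:7]=[CH2:2])[O:5]O`

As drawn, the reactant is a chain: a hydroxyl group on an alkyne, a methylene group at the alkyne's other end, and a hydroperoxy group on that methylene. In the product the hydroperoxy group sits on the hydroxyl-bearing carbon of an allene. One bond forms, O5-C3, and one bond breaks, C2-O5. The reacting atoms make a ring of four atoms at the transition state.

Reactant end of the path, transition state, product end: in that order, the Wiberg orders (IAO basis, at B3LYP-D3(BJ)/def2-SVP) of the bonds that change: O5-C3 0.02, 0.36, 1.00; C2-O5 0.94, 0.43, 0.03; C3-C7 2.67, 2.17, 1.72; C2-C7 1.06, 1.47, 2.00.

C2-O5 ties the methylene carbon to the inner oxygen of the hydroperoxy group, and O5-C3 ties that same oxygen to the alkyne carbon that bears the hydroxyl group. In the calculation, at the transition state C2-O5, which breaks, has gone through 56% of its change in bond order, the most among the bonds that form or break, and O5-C3, which forms, through 34%, the least.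

A synchronicity of 1 would mean that the bonds that form or break (O5-C3 and C2-O5) have all gone through the same share of their change in bond order at the transition state; it is 0.76, and the bonds that only change their order are not counted in it.

The IAO charges on the labelled atoms, at B3LYP-D3(BJ)/def2-SVP, in e, again at the reactant end of the path, the transition state and the product end: C3 0.15, 0.27, 0.35; C7 -0.15, -0.18, -0.08; C2 -0.03, -0.11, -0.28; O5 -0.23, -0.33, -0.19.

O5 is the oxygen of the hydroperoxy group that is bonded to carbon on both sides of the reaction, with the second peroxide oxygen as its other neighbour. The computed charges show that O5 is more negative at the transition state than at either end of the path: by 0.10 e than at the reactant end, by 0.14 e than at the product end.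

C3 is the carbon that carries the hydroxyl group throughout and has two oxygen neighbours in the product. By the same charges, among the labelled atoms C3 has become more positive by 0.12 e on the way to the transition state, more than any other.

Reactant end of the path, transition state, product end: in that order, the sum of the Wiberg orders of the changing bonds that end at one atom: O5 (O5-C3 and C2-O5): 0.96, 0.79, 1.03, the transition state's the lowest of the three; C3 (O5-C3 and C3-C7): 2.69, 2.53, 2.72, the transition state's the lowest of the three.

Where a labelled atom with two or more changing bonds is more negative at the transition state than at either end of the path, the sum of these bonds' orders is lowest at the transition state, by 0.10 or more against both ends, in 95 of every 100 such atoms in the steps computed for this set as this one was, neither lowest nor highest by that much in 5, and highest in 0; O5 belongs to the 95 with the lowest sum at the transition state.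

For the passage of the hydroperoxy group from the methylene carbon to the hydroxyl-bearing carbon, the calculation gives a barrier in electronic energy above the minimum at the reactant end of the path at ωB97M-V/def2-TZVP//B3LYP-D3(BJ)/def2-SVP in the gas phase that comes to 56.2 kcal/mol.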